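`CCC(=O)/[CH:2]=[CH:6]/[CH:5]=[CH:10]\[CH:8]=[C:7]=[O:1]`

C2, one end of the reacting chain, bears a propanoyl group and one hydrogen, and the other end, C7, is the ketene carbon, doubly bonded to both C8 and O1: `CCC(=O)/[CH:2]=[CH:6]/[CH:5]=[CH:10]\[CH:8]=[C:7]=[O:1]>>CCC(=O)[C@@H:2]1[CH:6]=[CH:5][CH:10]=[CH:8][C:7]1=[O:1]`. The step drawn here, read from left to right, is a six-electron ring closure of a dienylketene to a cyclohexa-2,4-dienone. The open-chain reactant `CCC(=O)/[CH:2]=[CH:6]/[CH:5]=[CH:10]\[CH:8]=[C:7]=[O:1]` has a carbon chain that runs C2, C6, C5, C10, C8, C7, with double bonds at C6-C2, C10-C5 and C7-C8. The double bond C6-C2 is drawn trans and the double bond C10-C5 is drawn cis. C7-C2 forms as the one new bond between the two chain ends. Along the chain, C6-C2 drops to a single bond, C5-C6 rises to a double bond, C10-C5 drops to a single bond, C8-C10 rises to a double bond, and C7-C8 drops to a single bond. The product `CCC(=O)[C@@H:2]1[CH:6]=[CH:5][CH:10]=[CH:8][C:7]1=[O:1]` has a new six-membered carbocycle, in which C7 is a ring ketone carbon bearing O1 and C2 is a stereocentre bearing hydrogen and the propanoyl group. Electronic energies in the gas phase, barriers from the reactant at its lowest located minimum; both levels on geometries from B3LYP-D3(BJ)/def2-SVP. This step's barrier is 14.2 kcal/mol at B3LYP/def2-SVP and 10.8 kcal/mol at B3LYP-D3(BJ)/def2-SVP: it moves by -3.4 kcal/mol. That move has a median of -2.0 kcal/mol in its class (115 steps computed alike) and runs from -3.6 kcal/mol to -1.0 kcal/mol in eight of ten: this step lies inside that span. For a next step of this class computed alike, add the class's median to its barrier at B3LYP/def2-SVP and allow 1.6 kcal/mol either way for the barrier at B3LYP-D3(BJ)/def2-SVP: the sum lay that near in eight of ten or more of the steps counted. With nothing added this step's barrier at B3LYP/def2-SVP lies 3.4 kcal/mol from the one at B3LYP-D3(BJ)/def2-SVP; the class's median brings it to 12.2 kcal/mol, which is 1.4 kcal/mol off: within the allowance. This step is one of the 115 steps counted.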